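`CC(C)(C)[S@:3](=[O:9])[S:6][CH2:8]c1cc(F)cc(F)c1>>CC(C)(C)[S:3][OH:9].Fc1cc(F)cc([CH:8]=[S:6])c1`

`COC[CH2:8][S:6][S@:3](C(C)(C)C)=[O:9]>>COC[CH:8]=[S:6].CC(C)(C)[S:3][OH:9]`

Read from left to right, both reactions drawn here are of one class: each is a syn elimination of a thiosulfinate over five centres, giving a thiocarbonyl compound and a sulfenic acid.

The single change between the two structures is the group on C8: the 3,5-difluorophenyl member has a 3,5-difluorophenyl ring there, and the methoxymethyl member has a methoxymethyl group. Each reactant is a thiosulfinate. S3 bears a tert-butyl group, a double bond to O9 and a single bond to S6; S6 is bonded to C8, a methylene carbon that holds H8 and one further hydrogen. The reacting atoms are H8, C8, S6, S3 and O9, and the drawn changes are common to both members. The H8-O9 bond forms. The H8-C8 bond breaks, and the S6-S3 bond breaks. The C8-S6 bond rises to a double bond, and the S3-O9 bond drops to a single bond. The varied group is bonded directly to C8, an atom that gives up H8 and ends doubly bonded to S6. In the 3,5-difluorophenyl member, a ring carbon is the atom joined to C8, and the two fluorine atoms stand on the ring at the meta positions relative to that carbon. In the methoxymethyl member, a methylene carbon is the atom joined to C8, and that carbon carries the methoxy oxygen. The products are a sulfenic acid, identical for both members, with the tert-butyl group on S3 and the former H8 on O9, and a thiocarbonyl compound, with C8 bearing the varied group and one hydrogen.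

The zero of both barriers is the reactant at its lowest located minimum; the energies in both media rest on the geometries optimised in the gas phase; which barrier is the lower is said only for gaps over 1.0 kcal/mol; all barriers here are electronic energies from one level, B3LYP-D3(BJ)/def2-SVP. In the gas phase, the 3,5-difluorophenyl member has a barrier of 14.5 kcal/mol and the methoxymethyl member one of 18.4 kcal/mol, a gap of 3.9 kcal/mol with the 3,5-difluorophenyl member as the lower. The 3,5-difluorophenyl member's barrier stands at 14.9 kcal/mol and the methoxymethyl member's at 19.2 kcal/mol in a conductor-like polarizable continuum model of toluene; the gap is 4.3 kcal/mol, and the lower barrier is the 3,5-difluorophenyl member's. With the change of medium the 3,5-difluorophenyl member's barrier moves by +0.4 kcal/mol and the methoxymethyl member's by +0.8 kcal/mol; the gap, the methoxymethyl member's barrier less the 3,5-difluorophenyl member's, goes from +3.9 kcal/mol to +4.3 kcal/mol: a move of 0.4 kcal/mol. Taking the counted pairs of the class together, 79 pairs of 61 reactions, by size, the median move is 0.5 kcal/mol for a barrier and 0.2 kcal/mol for a gap, and eight gaps of ten move by 0.4 kcal/mol or less; 40 of the pairs have a gap that is called in the gas phase: in the conductor-like model of toluene the order is kept in 36 of these, turned round in none and too close to call in 4; this pair is among those counted. For a further pair of this class, the gap in the conductor-like model of toluene is estimated as the gap in the gas phase, plus or minus 0.4 kcal/mol in eight cases of ten; the barriers themselves move at least twice as far: 0.5 kcal/mol in the median against 0.2 kcal/mol; the 0.4 kcal/mol comes from the spread of the gaps' moves and says nothing of the error of the continuum model. With 0.4 kcal/mol, the move of this pair's gap lies within the allowance of 0.4 kcal/mol; the pair's order holds: the 3,5-difluorophenyl member has the lower barrier in the gas phase and in the conductor-like model of toluene.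

How often such an estimate holds was counted on some computed cases of the class; for further cases it may hold less often.

The def2-SVP basis is too small for the bonds of oxidised sulfur. B3LYP-D3(BJ)/def2-SVP puts the gas-phase barriers too low: on the same geometries ωB97M-V/def2-TZVP gives 23.9 kcal/mol for the 3,5-difluorophenyl member and 29.3 kcal/mol for the methoxymethyl member.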